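Which bonds change in this step, and how high is its barrier?

Start with what sits at the reacting atoms in `C/[N+:8]([CH2-:4])=[CH:3]/[C:7](C)=O.CC[C:1]#[C:6]C>>CC[C:1]1=[C:6](C)[CH2:4][N:8](C)[C@H:3]1[C:7](C)=O`. In one molecule, `[CH2-:4]/[N+:8](C)=[CH:3]\[C:7](C)=O`, C3 carries one hydrogen and an acetyl group attached through its carbonyl carbon C7, and it is doubly bonded to N8. N8 bears a methyl group and a positive formal charge, and its other neighbour, C4, is a methylene end with a negative formal charge. In the other molecule, `C[C:6]#[C:1]CC`, C1 carries an ethyl group, C6 carries a methyl group, and a triple bond joins them. As drawn, from left to right, this step is a 1,3-dipolar cycloaddition of an azomethine ylide to an alkyne.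

Two bonds form: C3-C1 joins the acetyl-bearing carbon to the ethyl-bearing alkyne carbon, and C4-C6 joins the methylene end to the methyl-bearing alkyne carbon. C1-C6 drops to a double bond. The product, `CC[C:1]1=[C:6](C)[CH2:4][N:8](C)[C@H:3]1[C:7](C)=O`, holds a new five-membered ring of N8, C3, C1, C6 and C4. N8 is neutral there, with single bonds to C3, C4 and its methyl group, and C3 is a stereocentre.

Gas phase, electronic energies, barriers from the separated molecules; the geometries come from B3LYP-D3(BJ)/def2-SVP. This step's barrier is 5.7 kcal/mol at B3LYP-D3(BJ)/def2-SVP and 8.9 kcal/mol at B3LYP-D3(BJ)/def2-TZVP: it moves by +3.2 kcal/mol. In its class the 209 steps computed alike have a median move of +2.9 kcal/mol; eight of ten of those steps lie between +2.3 kcal/mol and +3.4 kcal/mol: this step lies inside that span. The class's median added to the barrier at B3LYP-D3(BJ)/def2-SVP estimates the barrier at B3LYP-D3(BJ)/def2-TZVP for a next step computed alike, 0.6 kcal/mol being the allowance: for eight of ten or more of the counted steps the allowance was enough. Taken as it is, this step's barrier at B3LYP-D3(BJ)/def2-SVP misses the one at B3LYP-D3(BJ)/def2-TZVP by 3.2 kcal/mol; after the median is added the sum, 8.6 kcal/mol, stands 0.3 kcal/mol away, within the allowance. This step is one of the 209 steps counted.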